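`NOC(=O)[CH2:9][O:5][CH:3]=O`

Which of C3-H9, C9-H9, C3-O5 and C9-O5 are made, which are broken and which change order in `NOC(=O)[CH2:9][O:5][CH:3]=O>>NOC(=O)[CH:9]=[O:5].O=[CH2:3]`? Sorted by what happens to the bonds, this step stands with steps that start from one molecule, from two public data sets, recomputed at one level, in which likewise a carbon-hydrogen bond forms, a carbon-hydrogen bond breaks, a carbon-oxygen bond breaks and a carbon-oxygen single bond becomes a double bond. The class takes in which changing bonds share an atom and leaves out all else in a structure; in size the members go up to 9 non-hydrogen atoms.

The reactant is one open-chain molecule with a formate ester at one end and an ester of hydroxylamine at the other. Its chain runs from the amino nitrogen through an oxygen to a carbonyl carbon, then to the methylene carbon C9, then through O5 to the formyl carbon C3. C9 carries two hydrogens, one of them H9, and its fourth bond goes to the carbonyl carbon. O5 is the bridging oxygen of the formate, bonded to C9 and C3 alone. C3 carries one hydrogen of its own and a doubly bonded oxygen. C3-H9 forms and C9-H9 breaks. C3-O5 breaks as well, and the chain parts at O5. C9-O5 rises to a double bond. At the saddle point the reacting atoms C9, H9, C3 and O5 form a ring of four atoms. The product side holds two molecules: an aldehyde, whose new carbonyl carbon C9 bears O5, one hydrogen and the ester carbonyl carbon, and formaldehyde, in which C3 now bears the former H9 beside its own hydrogen and its doubly bonded oxygen.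

In this class one molecule passes through the saddle point; level, geometries and harmonic frequencies: B3LYP-D3(BJ)/def2-SVP; an ideal gas, 298.15 K, 1 atm; barriers count from the minimum at the reactant end of the path. A Gibbs free energy of activation adds to the electronic barrier the changes in zero-point energy, thermal enthalpy and, times minus the temperature, entropy. The electronic barrier of this step, 77.7 kcal/mol, becomes 73.5 kcal/mol in free energy: the correction amounts to -4.2 kcal/mol. The class is counted over 63 steps: their median correction is -4.1 kcal/mol, and four in five of them fall between -5.7 kcal/mol and -2.8 kcal/mol; the step told here lies inside that range. To estimate a further step of this class, take 4.1 kcal/mol off its electronic barrier and expect to be within 1.6 kcal/mol, as for at least four in five counted steps. What the median correction gives here, 73.6 kcal/mol, misses the computed 73.5 kcal/mol by 0.1 kcal/mol: inside the margin.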